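The atoms and their bonds stay the same on both sides of this step. Here is the molecule: `[C:4](=[O:5])([NH:2][c:1]1c(cc(cc1)Cl)NC(c1c(ccc(c1)O)Cl)=O)[c:6]1cc(O)ccc1Cl`. I read the moving part as C4-N2, the bond from the carbonyl carbon to the nitrogen that carries H2. The motion is a rotation about the bond from carbon to nitrogen of an N-aryl amide. C1 belongs to the central benzene ring, which also holds a chlorine and another amide on the neighbouring ring carbon. The neural network potential OrbMol v2 gave energies and geometries. C6 sits in a benzene ring with a chlorine and a hydroxyl group.

The forecaster had the kind of step, the drawing and a short note on the start, and no number. It took the form before the turn for the usual amide arrangement, with the aryl ring on C1 on the oxygen side and H2 opposite O5, and the form after the turn for the less favoured one, with that ring facing the chlorinated benzoyl ring across C4-N2. It reasoned that the turn broke the overlap between the lone pair on N2 and the carbonyl, and that two features trimmed the cost a little below that of a plain secondary amide: the aryl ring already drew on that lone pair, and the ortho chlorine held the chlorinated ring out of the carbonyl plane; the forecaster was mistaken about the effect of that twist, which weakens the ring's competing conjugation with the carbonyl and tends to raise the barrier. It pictured the hydrogen of the neighbouring ortho amide reaching O5 through a seven-membered ring before the turn, a contact it judged likely to weaken or vanish later. Along with the rings crowding each other, this led it to place the form after the turn above the form before it. At the transition state it pictured N2 going pyramidal and C4-N2 stretching toward a single bond.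

Now I set that beside the calculation. OrbMol v2 approximates ωB97M-V in def2-TZVPD. I take the energy first. Barriers start from the starting form, in gas-phase electronic energy. The turn costs a climb of 9.9 kcal/mol to the saddle point. The path started from a single initial conformer. The guess of 16.5 kcal/mol for the barrier lay 6.6 kcal/mol too high. I also note a return barrier of 11.6 kcal/mol. The second minimum sits 1.7 kcal/mol below the first. For the end minus the start the guess came to 5.0 kcal/mol, 6.7 kcal/mol too high.

Next I follow the atoms on N2. C1 and H2 trade places: C1 is on the side of O5 before the turn, H2 after the turn. At the saddle point the torsion angle O5-C4-N2-H2 comes to 50°; it is about 175° before the turn and about -10° after the turn. The torsion angle O5-C4-N2-C1 is about -25° before the turn, -69° at the saddle point and about -160° after the turn. At the saddle point C1 and H2 straddle the carbonyl plane and lean toward O5.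

Now I check the axis itself. C4-N2 reads 1.45 Å at the saddle point, against 1.38 Å before the turn and 1.38 Å after the turn. On the axis at the transition state the forecaster gave 1.43 Å, which is 0.02 Å too short. The sum of the three bond angles at N2 moves from 357° through about 330° at the saddle point to 354°. I move on to the other bonds at C4. At the saddle point C4-O5 is 1.20 Å; it is 1.21 Å before the turn and 1.21 Å after the turn. C4-C6 runs from 1.51 Å before the turn to 1.50 Å at the saddle point and to 1.50 Å after the turn. C4-C6 turns as well on the way. I keep one limit in view. Just one of the two ways over the top was calculated.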